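`O=[C:3]=[CH:4]Br.CC(C)[CH:6]=[O:1]`

On C4 of `O=[C:3]=[CH:4]Br` sit a bromine and a hydrogen, and C4 is double-bonded to C3, which also carries a double-bonded oxygen. In `CC(C)[CH:6]=[O:1]`, C6 bears a hydrogen and an isopropyl group and is double-bonded to O1. No group sits on O1.

What must happen to reach `CC(C)[C@H:6]1[O:1][C:3](=O)[C@@H:4]1Br`? This product holds a four-membered ring. C4-C6 forms and C3-O1 forms. C4-C3 drops to a single bond, and C6-O1 drops to a single bond. The bromine stays on C4, and the isopropyl group stays on C6.

Which atoms should meet first? The forecaster reasoned that C3 would be strongly electrophilic and that O1 would be the nucleophilic site. It expected O1 to attack C3 first. It expected negative charge to gather on C4 and positive charge on C6. The forecaster reasoned that C4 would then attack C6 and close the ring. The forecaster concluded that C3-O1 would change before C4-C6.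

What shape should the path have, and where should its saddle lie? The forecaster pictured one saddle with a shallow shelf beyond it, where the geometry would relax before the ring closed. It concluded that the path would run in two stages through one transition state. It judged that this transition state would be central.

And how high should the top be? The forecaster thought that the aldehyde oxygen would be a weak nucleophile, and that this should raise the barrier. It reasoned that the bromine would lower the barrier by activating C3.

Now to the calculation. For all that comes next, barriers are counted from the complex of the two partners; unless something else is named they are given in electronic energy, in the gas phase, at B3LYP-D3(BJ)/def2-SVP. For the bonds, the charges are IAO charges and the bond orders are of Wiberg's kind, in the IAO basis.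

The atoms to watch on the climb are those of C4-C6 and C3-O1. In the calculation, at 25% of the stretch of the path in which the bonds change the electronic energy at B3LYP-D3(BJ)/def2-SVP in the gas phase is 20.3 kcal/mol above the complex of the two partners, with C4-C6 at 2.41 Å (bond order 0.22), C3-O1 at 1.77 Å (0.43).

How high is the top? The calculation gives a barrier of 20.4 kcal/mol in electronic energy above the complex of the two partners at B3LYP-D3(BJ)/def2-SVP in the gas phase. Right beside it stands a barrier of 22.6 kcal/mol in electronic energy above the complex of the two partners at ωB97M-V/def2-TZVP//B3LYP-D3(BJ)/def2-SVP in the gas phase. As for the height, the blind forecast of 25.0 kcal/mol for the barrier in electronic energy above the complex of the two partners at B3LYP-D3(BJ)/def2-SVP in the gas phase was 4.6 kcal/mol too high.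

Where along the stretch does this top lie? The transition state comes at 27% of the stretch of the path in which the bonds change. The blind forecast that the transition state would be central does not hold: judged by how far the bond changes have come, the transition state is early.

Do the two new bonds come one after the other? The forecast that C3-O1 would change before C4-C6 along the path has the numbers leaning in its favour: they put C3-O1 ahead, though not by enough on every measure for a firm call.

Beyond the top, the same four atoms are the ones to look at. On the computed path, at 76% of the stretch of the path in which the bonds change the electronic energy at B3LYP-D3(BJ)/def2-SVP in the gas phase is 1.7 kcal/mol below the complex of the two partners, with C4-C6 at 1.73 Å (bond order 0.89), C3-O1 at 1.39 Å (0.95).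

What shape does the path have from end to end? The blind forecast that the path would run in two stages does not hold: the path has a single stage.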